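Look at the two molecules on the board with nothing but the drawings in hand. The forecaster thought at once of a cycloaddition in which both new bonds would close in a single transition state. Before we follow that thought, let us fix the names: partner A is `C[C:9]#[N+:1][O-:4]`, which bears N1, O4 and C9, and partner B is `CC(=O)/[CH:2]=[CH:3]/Cl`, which bears C2 and C3. The whole step is `C[C:9]#[N+:1][O-:4].CC(=O)/[CH:2]=[CH:3]/Cl>>CC(=O)[C@@H:2]1[C:9](C)=[N:1][O:4][C@H:3]1Cl`. What can you read off the drawing? C9-C2 forms and O4-C3 forms, and the product `CC(=O)[C@@H:2]1[C:9](C)=[N:1][O:4][C@H:3]1Cl` holds a ring of five atoms. C2 carries the acetyl group and C3 carries the chlorine.

How did the reasoning go on from there? The forecaster reasoned that the acetyl group pulls density out of the double bond, and it thought that this should help the addition along. It expected a small, linear dipole to meet no great obstacle, and it expected the attractive part of the method to bring the barrier down further. Against that, the forecaster judged this orientation to be the less favourable of the two, and it thought that the chlorine on C3 would get in the way of the incoming oxygen. Weighing these, it guessed its barrier.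

What about the look of the transition state? The forecaster argued that a reaction releasing so much energy should have its saddle point early, with both new bonds still long. It expected the carbon-carbon bond to be the tighter of the two, and it expected the carbon-oxygen bond to the chlorine-bearing carbon to be the longer one.

Now turn to the calculation, and start with the geometry. At the saddle point the reacting atoms form a ring of five atoms, with the acetyl carbonyl group s-trans to the reacting double bond, and the path runs in one stage. How close has the nitrile carbon come to C2? The optimised structure has C9-C2 measuring 2.16 Å at the transition state, against C9-C2 measuring 1.52 Å at the product end of the path. The blind forecast of 2.18 Å for C9-C2 at the transition state came out 0.02 Å too long, which counts as a hit. And the oxygen end? There you find O4-C3 measuring 2.22 Å, on its way to O4-C3 measuring 1.40 Å at the product end of the path. For this second distance, the blind forecast of 2.32 Å for O4-C3 at the transition state came out 0.10 Å too long, which counts as a hit.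

Lengths are one measure; bond orders are another. A word on conventions here: charges are IAO charges and bond orders are Wiberg bond orders in the IAO basis, at B3LYP-D3(BJ)/def2-SVP. Counted that way, C9-C2 stands at 32% of its change in bond order at the transition state, and O4-C3 stands at 26% of its change in bond order. Over the pair, the two forming bonds have made 29% of their change in bond order on average. On where the saddle point lies, the blind forecast that the transition state would be early holds: the saddle point is early.

That leaves the height of the climb. You need the bookkeeping once: barriers are counted from the separated molecules; unless something else is named they are given in electronic energy, in the gas phase, at B3LYP-D3(BJ)/def2-TZVP//B3LYP-D3(BJ)/def2-SVP. What does it cost each molecule to take up its shape at the saddle point? In the calculation, the 21.7 kcal/mol of electronic energy to distort partner A, the 6.2 kcal/mol of electronic energy to distort partner B and the electronic interaction energy of -21.3 kcal/mol between them add up to the barrier of 6.6 kcal/mol in electronic energy above the separated molecules at B3LYP-D3(BJ)/def2-SVP in the gas phase. On the same geometries, the computed result is a barrier of 9.0 kcal/mol in electronic energy above the separated molecules at B3LYP-D3(BJ)/def2-TZVP//B3LYP-D3(BJ)/def2-SVP in the gas phase. Set against that number, the blind forecast of 13.0 kcal/mol for the barrier in electronic energy above the separated molecules at B3LYP-D3(BJ)/def2-TZVP//B3LYP-D3(BJ)/def2-SVP in the gas phase came out 4.0 kcal/mol too high.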